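`[N-:3]=[N+:5]=[O:1].COC(=O)[CH:7]=[C:6](C)C>>COC(=O)[C@H:7]1[N:3]=[N:5][O:1][C:6]1(C)C`

`[N-:3]=[N+:5]=[O:1].CC(=O)O[CH:7]=[C:6](C)C>>CC(=O)O[C@@H:7]1[N:3]=[N:5][O:1][C:6]1(C)C`

The two reactions drawn here belong to one class: read from left to right, each is a 1,3-dipolar cycloaddition of nitrous oxide to an alkene.

The single change between the two structures is the group on C7: the methoxycarbonyl member has a methoxycarbonyl group there, and the acetoxy member has an acetoxy group. C7 is a reacting atom: the changed group sits directly on an atom that takes a new bond. In the methoxycarbonyl member C7 is joined to the carbonyl carbon of the group; in the acetoxy member C7 is joined to the single-bonded oxygen of the group, and the carbonyl carbon stands next to that oxygen. Everything else is common to both reactions. Nitrous oxide is a chain of three atoms, N3, N5 and O1, with the formal negative charge on N3 and the formal positive charge on N5. The alkene has its double bond between C6 and C7; C6 bears two methyl groups, and C7 bears one hydrogen beside the changed group. O1-C6 forms and N3-C7 forms, C6-C7 drops to a single bond, and O1-N5 drops to a single bond. No bond breaks as drawn. Each product is a five-membered ring running C7, N3, N5, O1, C6, with a double bond between N3 and N5; C6 keeps its two methyl groups, and C7 holds the changed group and its hydrogen.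

A barrier means, for both members, the height above the separated molecules; the geometries come from B3LYP-D3(BJ)/def2-SVP for both levels; electronic energy and the gas phase apply to every barrier here; a gap is called only where it is larger than 1.0 kcal/mol. At B3LYP-D3(BJ)/def2-SVP the calculation gives 24.3 kcal/mol for the methoxycarbonyl member and 24.8 kcal/mol for the acetoxy member, a gap of 0.5 kcal/mol: too close to call. At ωB97M-V/def2-TZVP one finds a barrier of 28.7 kcal/mol for the methoxycarbonyl member and of 30.0 kcal/mol for the acetoxy member; the gap is 1.3 kcal/mol, and the lower barrier is the methoxycarbonyl member's. With the change of level the methoxycarbonyl member's barrier moves by +4.4 kcal/mol and the acetoxy member's by +5.2 kcal/mol; the acetoxy member's barrier less the methoxycarbonyl member's makes a gap of +0.5 kcal/mol before the change and of +1.3 kcal/mol after, a move of 0.8 kcal/mol. Taking the counted pairs of the class together, 268 pairs of 236 reactions, a barrier's move has a median size of 5.4 kcal/mol, a gap's move one of 0.4 kcal/mol, and eight of ten gaps move by no more than 0.8 kcal/mol; the order that is called at B3LYP-D3(BJ)/def2-SVP, in 143 pairs, stands at ωB97M-V/def2-TZVP in 116, is turned round in none and is too close to call in 27; this pair is one of those counted. Where a further pair of the class comes in, what the gap is at B3LYP-D3(BJ)/def2-SVP serves as the estimate at ωB97M-V/def2-TZVP, and eight of ten stay within 0.8 kcal/mol of that; the barriers themselves move at least twice as far: 5.4 kcal/mol in the median against 0.4 kcal/mol; these numbers leave aside how near either level comes to the truth. This pair's own move of the gap, 0.8 kcal/mol, lies within the 0.8 kcal/mol that covers eight cases of ten; at B3LYP-D3(BJ)/def2-SVP the two are too close to call; at ωB97M-V/def2-TZVP the methoxycarbonyl member has the lower barrier.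

How often such an estimate holds was counted on some computed cases of the class; for further cases it may hold less often.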